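Which groups sit on the atoms that react in `O=[N+]([O-])c1ccc([C:9]2=[CH:7][C:6](=O)[C@H:8]2Cl)cc1>>O=[N+]([O-])c1ccc(/[C:9]([CH:7]=[C:6]=O)=[CH:8]\Cl)cc1`? C9 carries a phenyl ring with a nitro group at its para position. C8 carries a chlorine and a hydrogen and is a stereocentre. C7 carries a hydrogen. C6 carries the carbonyl oxygen, and so C8 stands with its chlorine right next to the carbonyl carbon.

How are these carbons joined in the reactant? They form a four-membered ring, a cyclobutenone, in the order C6, C7, C9, C8. C7 and C9 share the double bond of the ring, which places the nitrophenyl group on an alkene carbon. C6 is the ketone carbon, bonded to C7 on one side and to C8 on the other. C8 is the one saturated carbon of the ring.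

What changes on the way to the product? The product is an open chain of the same carbons, in the order C6, C7, C9, C8, so the ring has lost exactly one link. C6-C8 breaks. No bond forms in this step. C6-C7 rises to a double bond, which makes C6 the centre of a ketene, doubly bonded to C7 and to its oxygen. C9-C8 rises to a double bond, and C7-C9 drops to a single bond.

What stays where it was? The nitrophenyl group remains on C9, and the chlorine and the hydrogen remain on C8. The product is drawn with the chlorine cis to the nitrophenyl group across C9-C8, and C8 is no longer a stereocentre. One molecule goes in and one molecule comes out, a ring opening with nothing added or lost.

How high is the barrier to this ring opening?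

Each number in a solvent rests on single points at the gas-phase geometries, in electronic energy at B3LYP-D3(BJ)/def2-SVP, and is set against the gas phase; the barrier is counted from the minimum at the reactant end of the path; up to 0.5 kcal/mol counts as about the same. The opening of the ring has a barrier of 23.0 kcal/mol in the gas phase. In acetonitrile the conductor-like model raises the barrier by 2.2 kcal/mol and SMD raises it by 2.8 kcal/mol. In toluene the conductor-like model raises the barrier by 1.2 kcal/mol and SMD raises it by 1.7 kcal/mol. Acetonitrile leaves the barrier 1.0 kcal/mol above where toluene leaves it, both in the conductor-like model.

Charges are IAO charges. The labelled atoms are the ring carbons C6, C7, C8 and C9 as drawn, where C6-C8 breaks, C6-C7 and C9-C8 rise to double bonds, and C7-C9 drops to a single bond. At the transition state the labelled atoms bear 0.21 e more charge, signs aside, than at the reactant end of the path. In every 100 steps computed alike whose labelled atoms bear over 0.10 e more charge, signs aside, at the transition state, acetonitrile in the conductor-like model lowers the barrier in 64, raises it in 16 and leaves it about the same in 20: this step belongs to the 16 with the higher barrier; in SMD acetonitrile raises this step's barrier.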